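`CC(C)(C)/[N:2]=[CH:9]/[N:1](C)[C:3](C)=O`

A tert-butyl group sits on N2 and a methyl group on N1 in the reaction as drawn, `CC(C)(C)/[N:2]=[CH:9]/[N:1](C)[C:3](C)=O>>CC(C)(C)[N:2]([C:3](C)=O)/[CH:9]=[N:1]/C`. The step drawn here, read from left to right, is a 1,3-shift of an acyl group between the two nitrogens of an amidine.

What does the reactant hold at its reacting atoms? Its backbone runs from N2 through C9 to N1. N2 carries the tert-butyl group and a double bond to C9. C9 carries one hydrogen and a single bond to N1. N1 has three neighbours: C9, its methyl group and C3. No ring is drawn on either side of the reaction, and both molecules are open chains built from the same atoms.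

Which acyl group is it? It is an acetyl group. C3 is its carbonyl carbon, with a double bond to oxygen, a methyl group of its own and a single bond to N1. In the reactant, N1 and C9 stand between C3 and N2, so the new bond joins atoms that are three bonds apart.

Which bonds change? At C3, the bond C3-N1 breaks and the new bond C3-N2 forms. In the backbone, N1-C9 rises to a double bond and C9-N2 drops to a single bond. The tert-butyl group, the methyl group on N1, the hydrogen on C9 and the carbonyl oxygen all stay on the atoms that carry them in the reactant.

What is new in the product? N2 now bears the acetyl group beside its tert-butyl group, and N1 bears its methyl group and a double bond to C9.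

On geometries from B3LYP-D3(BJ)/def2-SVP throughout: electronic energies in the gas phase, with barriers from the reactant at its lowest located minimum. Between B3LYP/def2-SVP and B3LYP-D3(BJ)/def2-SVP this step's barrier moves by -1.2 kcal/mol: from 39.9 kcal/mol to 38.7 kcal/mol. The 68 steps of its class computed alike show -0.2 kcal/mol in the median for that change, eight of ten between -1.0 kcal/mol and +0.8 kcal/mol: this step lies under the lower end of that span. A small median move, -0.2 kcal/mol: what counts on a next step of this class computed alike is the allowance, 1.0 kcal/mol around the barrier at B3LYP/def2-SVP with the median added: it held in eight of ten or more of these steps. For this step the sum is 39.7 kcal/mol and the barrier at B3LYP-D3(BJ)/def2-SVP 38.7 kcal/mol: 1.0 kcal/mol apart, within the allowance; the allowance is the longer of the span's two sides, so a step beyond the span's nearer end can still lie within the allowance; with nothing added the two barriers lie 1.2 kcal/mol apart; this step is itself among the 68 steps counted.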